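The forecaster had the two structures, the list of bonds that change, the level, the medium and the question, and it had none of the calculated numbers. The reaction as drawn is `C[C:6]1=[CH:3][C:4](=O)[C@:7]1(C)c1ccncc1>>C/[C:6]([CH:3]=[C:4]=O)=[C:7](/C)c1ccncc1`. As drawn, from left to right, this step is an electrocyclic ring opening of a cyclobutenone to a vinylketene.

The reactant holds a four-membered ring of C3, C4, C6 and C7. C4 carries the oxygen of the carbonyl group and is bonded to both C3 and C7. C3 carries one hydrogen, C6 bears a methyl group, and C7 bears a methyl group and a pyridyl ring. The C4-C7 bond breaks, so the ring opens. C3-C6 drops to a single bond, while C6-C7 and C4-C3 each rise to a double bond. C4 keeps its oxygen and ends as the central carbon of the ketene group.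

The forecaster reasoned that the barrier would depend on how much the partly broken C4-C7 bond would be stabilized at the transition state. It expected developing delocalization over C3, C4 and the oxygen to lower the cost of stretching that bond. The pyridyl ring on C7 should help in the same direction, and the methyl groups on C6 and C7 should add a smaller share. The forecaster judged that the aryl group would trim the barrier of an unsubstituted ring. It reasoned from these contributions toward a single value for the barrier. The forecaster pictured a C4-C7 bond stretched by a fixed share of its starting length, and it inferred one distance from that share. The forecaster reasoned that the opening would be close to thermoneutral, so the transition state should sit at a midpoint of the coordinate. It concluded that the transition state would be central.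

The energies come next. Barriers are counted from the minimum at the reactant end of the path; unless something else is named they are given in electronic energy, in the gas phase, at PBE0-D3(BJ)/def2-TZVP//B3LYP-D3(BJ)/def2-SVP. From reactant to product, the path runs in one stage. The height of the climb is the next question. With the saddle point and the minima on both sides kept as optimised at B3LYP-D3(BJ)/def2-SVP, the barrier in electronic energy above the minimum at the reactant end of the path in the gas phase comes to 24.7 kcal/mol at B3LYP-D3(BJ)/def2-SVP, 25.0 kcal/mol at B3LYP/6-31G(d), 24.6 kcal/mol at B3LYP-D3(BJ)/6-31G(d), 29.4 kcal/mol at ωB97M-V/def2-TZVP and 26.4 kcal/mol at PBE0-D3(BJ)/def2-TZVP. The blind forecast of 27.0 kcal/mol for the barrier in electronic energy above the minimum at the reactant end of the path at PBE0-D3(BJ)/def2-TZVP//B3LYP-D3(BJ)/def2-SVP in the gas phase lies 0.6 kcal/mol over the calculated value and counts as a hit.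

The medium enters at this point. Going from the gas phase to the SMD (solvation model based on density) continuum model of acetonitrile at B3LYP-D3(BJ)/def2-SVP, in electronic energy, raises the barrier, counted from the minimum at the reactant end of the path, by 1.6 kcal/mol. Going from the gas phase to the SMD (solvation model based on density) continuum model of toluene at B3LYP-D3(BJ)/def2-SVP, in electronic energy, moves the barrier, counted from the minimum at the reactant end of the path, by 0.9 kcal/mol, which counts as about the same. The overall step comes with a reaction energy in electronic energy between the minima at the two ends of the path at PBE0-D3(BJ)/def2-TZVP//B3LYP-D3(BJ)/def2-SVP in the gas phase that comes to 2.3 kcal/mol.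

The geometry turns on the ring bond that breaks. The optimised structures have C4-C7 measuring 1.59 Å at the reactant end of the path and C4-C7 measuring 2.17 Å at the transition state. The forecast of 2.15 Å for C4-C7 is 0.02 Å shorter than the calculated value and counts as a hit.

Electron distribution and bonding complete the description of the structures. Charges are IAO charges and bond orders are Wiberg bond orders in the IAO basis, at B3LYP-D3(BJ)/def2-SVP. The two atoms of the breaking bond carry 0.37 e on C4 at the reactant end of the path and -0.03 e on C7. Next come 0.40 e on C4 at the transition state and -0.08 e on C7. The ring bond that breaks appears as C4-C7 with a bond order of 0.35. The other three appear as C4-C3 with a bond order of 1.34, C6-C7 with a bond order of 1.24 and C3-C6 with a bond order of 1.40. C4-C7 has made 63% of its change in bond order. The blind forecast that the transition state would be central does not hold: this is a late transition state.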